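Every bond stays in place across this step, and the outset and the finish are drawn alike. Here is the molecule: `O=C(O)/C(C)=C/c1cc[c:2]([c:7](-[c:5]2[cH:1]c3N(CC)C(CC(c3c[c:10]2[CH3:4])(C)C)=O)[cH:6]1)[O:9]C(F)(F)F`. I find the moving part first: C5 sits on the benzene ring fused to the lactam, and C7 sits on the ring that carries the trifluoromethoxy group and the unsaturated acid arm. No bond forms or breaks: this is a rotation around the bond between two aromatic rings, by way of the flat form. I need one source for every figure ahead. Behind the energies and structures stands the neural network potential OrbMol v2. I check the neighbours of C5-C7 next. Next to the axis, C1 bears a hydrogen, C10 bears a methyl group, C6 bears a hydrogen and C2 bears an ether oxygen. In the flat form C10 lines up with C6, and C1 with C2. I take that form as the crossing to follow. A second flat form, C10 beside C2, was left out.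

The forecaster noted that each ring brought a real group and a hydrogen to the axis, and judged this crossing the easier one, as the bulky groups met only hydrogens. It pictured separate group-against-hydrogen contacts, much like a biphenyl with a substituent on each ring passing through its anti form. It rated the methyl the harder contact, rigid and wide, with its hydrogens aimed near H6. It gave O9 a lighter role, thinking the trifluoromethyl sat roughly perpendicular to its ring and pointed away from the crowding. It allowed that some conjugation gained in the crossing repaid a little of the strain, and that splayed bonds, opened angles and slight bending relieved still more. It settled on a moderate barrier, well under those of biaryls with extra groups at the axis. For the outset it pictured the rings well twisted but short of perpendicular, as some conjugation remained.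

I turn to the calculation now. Barriers start from the first minimum, in gas-phase electronic energy, if nothing else is said. I follow the turn upward and meet a saddle point 13.3 kcal/mol above the start in electronic energy, and the same crossing carries a barrier of 15.8 kcal/mol in free energy at 298 K, low modes after Grimme. The path was traced from a single starting conformer. I hold that against the forecast. On the barrier in electronic energy the forecaster offered 8.0 kcal/mol, which is 5.3 kcal/mol too low. I look next at the geometry of the crossing. At the top the twist about C5-C7 comes to 3°; it is about 60° at the outset and about 70° at the finish. The torsion angle C10-C5-C7-C2 measures 176° at the top. I check the contacts the forecaster named, the methyl first. At the top, where C10 meets C6, H4···H6 is down to 1.89 Å. The oxygen comes next. At the top, where C1 meets C2, H1···O9 is down to 2.00 Å. I then read the frame around the axis. C5-C7 runs from 1.49 Å at the outset to 1.51 Å at the top and to 1.49 Å at the finish. The angle C5-C7-C2 runs from 122° at the outset to 126° at the top and to 122° at the finish. The ends of the path are left. The end minus the start comes to 0.6 kcal/mol in electronic energy, and the two count as level. In free energy at 298 K, the end minus the start is 0.4 kcal/mol. I note the reference behind all these energies. The potential imitates ωB97M-V/def2-TZVPD. I finish with the forecaster's last call. The guess for the twist at the start, 65°, lay about 5° too wide.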